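Exam question: follow the step `O=C1CC[N+:5](=[CH2:8])[N-:4]1.Fc1cccc(C[C:9]#[CH:6])c1>>O=C1CC[N:5]2[CH2:8][CH:6]=[C:9](Cc3cccc(F)c3)[N:4]12` along its path from the reactant end onward, and say where its transition state lies, how high it stands and in which order the two new bonds change.

At the reactant end stand two molecules. One, `[CH2:8]=[N+:5]1CCC(=O)[N-:4]1`, is a five-membered ring holding a carbonyl group, two methylene groups and two adjacent nitrogen atoms. N4 carries the formal negative charge and is bonded to the carbonyl carbon. N5 carries the formal positive charge and a double bond to the exocyclic methylene carbon C8. The other, `[CH:6]#[C:9]Cc1cccc(F)c1`, is a terminal alkyne. Its carbon C6 bears the hydrogen, and its carbon C9 bears a methylene group that links it to a fluorophenyl ring.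

As drawn, from left to right, this step is a 1,3-dipolar cycloaddition of an azomethine imine to an alkyne.

The product, `O=C1CC[N:5]2[CH2:8][CH:6]=[C:9](Cc3cccc(F)c3)[N:4]12`, has two five-membered rings that share both nitrogen atoms. Two bonds form. C8-C6 joins the methylene carbon to the terminal alkyne carbon, and N4-C9 joins the negatively charged nitrogen to the alkyne carbon that carries the substituent. C8-N5 drops to a single bond, and C6-C9 drops to a double bond. The formal charges on N4 and N5 are gone in the drawing of the product.

What the structures leave open is the height of the barrier and the course of these changes, and for that the calculation is needed. Unless something else is named, an energy here is an electronic energy at B3LYP-D3(BJ)/def2-SVP in the gas phase and a barrier is counted from the complex of the two partners. Bond orders are Wiberg bond orders in the IAO basis.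

Along the path, the atoms to look at are the pair C8 and C6 and the pair N4 and C9: at 26% of the stretch of the path in which the bonds change, the electronic energy at B3LYP-D3(BJ)/def2-SVP in the gas phase is 11.5 kcal/mol above the complex of the two partners, with C8-C6 at 2.23 Å (bond order 0.27), N4-C9 at 2.48 Å (0.15).

Where, then, does the transition state lie? The transition state comes at 32% of the stretch of the path in which the bonds change. How high does it stand? The climb comes out as a 12.1 kcal/mol barrier at B3LYP-D3(BJ)/def2-SVP in the gas phase, in electronic energy, above the complex of the two partners, and the same saddle point carries a 15.9 kcal/mol barrier at ωB97M-V/def2-TZVP//B3LYP-D3(BJ)/def2-SVP in the gas phase, in electronic energy, above the complex of the two partners.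

How far have the two forming bonds come by that saddle point? The two forming bonds have made 27% of their change in bond order at the transition state, on average: by that measure (under 40% early, over 60% late) it is early; where it lies on the way, in per cent of the stretch, is another measure. Which of C8-C6 and N4-C9 has come further there? At the transition state, C8-C6 is further along than N4-C9.

Do these two bonds change together, or one after the other? Along the path N4-C9 lags behind C8-C6. At what point does each bond reach the midpoint of its change? C8-C6 has made half of its change by 40% of the stretch of the path in which the bonds change, and N4-C9 has made half of its change by 64% of that stretch. The path has a single stage.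

Beyond the saddle point, the same pairs C8 and C6 and N4 and C9 are the ones to read: at 98% of the stretch of the path in which the bonds change, the electronic energy at B3LYP-D3(BJ)/def2-SVP in the gas phase is 41.2 kcal/mol below the complex of the two partners, with C8-C6 at 1.53 Å (bond order 1.00), N4-C9 at 1.53 Å (0.96).

At 98% of that stretch the path is not yet at its end: the energy there lies 12.4 kcal/mol above the minimum at the product end of the path. The whole step carries a -53.6 kcal/mol reaction energy at B3LYP-D3(BJ)/def2-SVP in the gas phase, in electronic energy, between the minima at the two ends of the path.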